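In `C[C:3]1=[CH:1][C:5](=O)[C@:8]1(C)CC#N>>C/[C:3]([CH:1]=[C:5]=O)=[C:8](/C)CC#N`, the bond to be broken is C5-C8, and three further bonds change their order. As drawn, from left to right, this step is an electrocyclic ring opening of a cyclobutenone to a vinylketene.

The reactant is a four-membered carbocycle. Its ring atoms, taken in turn, are C3, C1, C5 and C8. C3 and C1 share the ring double bond; C3 bears a methyl group, and C1 bears one hydrogen. C5 is the ring carbonyl carbon, double-bonded to an oxygen and single-bonded to C1 and C8. C8 is a quaternary carbon joined to both C5 and C3. It is the stereocentre of the reactant, and it carries a methyl group and a cyanomethyl group, whose cyano group stands one methylene away from C8. The carbonyl group and the ring double bond are thus joined through C1, and the substituted carbon C8 closes the ring between C3 and C5.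

Of the bonds that change, C5-C8 is the one that breaks. With that link gone, the ring is open, and the atoms form a chain that runs C8, C3, C1, C5 and on to the oxygen. C3-C8, a single bond in the reactant, rises to a double bond. C1-C3 drops to a single bond. C5-C1 rises to a double bond. The carbon-oxygen double bond at C5 is drawn on both sides, so C5 ends up double-bonded to both C1 and the oxygen, and this cumulated unit is the ketene of the product. In the product, C3 bears its methyl group and the chain through C1, which still carries its one hydrogen. C8 bears its methyl group and its cyanomethyl group and has no stereocentre left, since it is now an alkene carbon. The new alkene between C3 and C8 is drawn as one isomer, with the two methyl groups trans to each other. The cyano group and both methyl groups stand outside the list of bonds that change.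

A bond's progress is the share made of its change in Wiberg bond order from end to end of the path; the energies, electronic, in the gas phase, at B3LYP-D3(BJ)/def2-SVP, count from the minimum at the reactant end of the path. 29.5 kcal/mol is the barrier, +3.3 kcal/mol the reaction energy. At the saddle point C5-C8 measures 2.14 Å (bond order 0.38). At the saddle point the breaking bond has come 60% of its way; its class, 632 steps computed alike, has a median of 59%, with eight of ten from 56% to 63%: this step lies inside that span. Up to a reaction energy of -1.5 kcal/mol, their median, these steps make up the half with the lower reaction energies, with saddle points at a median of 58%; the other half at 60%: in this class the bonds have come less far at the saddle points of the steps with the lower reaction energies; this step is of the half with the higher reaction energies. Its class beside two others computed alike, in the order of their median reaction energies; each gives that median and the median of how far the bonds have come at the saddle points: an intramolecular Diels-Alder reaction, 166 steps: -36.3 kcal/mol, 35%; a cycloreversion of a primary ozonide to a carbonyl oxide and a carbonyl compound, 32 steps: -10.1 kcal/mol, 54%; this step's class, 632 steps: -1.5 kcal/mol, 59%. On a next step of this step's class allow for 4 points to either side of the class's median: eight of ten or more of its steps lie within that; less far the lower that next step's reaction energy.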